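How far does the barrier of this azide addition shift when the 4-fluorophenyl ring is swapped for a pentafluorophenyl ring?

Let us take it slowly and begin with what the drawing tells us, before any energy comes in. Here is the pentafluorophenyl reaction: `Fc1c(F)c(F)c([N:7]=[N+:3]=[N-:6])c(F)c1F.C[C:8](C)=[CH:9]OC(F)(F)F>>C[C:8]1(C)[N:6]=[N:3][N:7](c2c(F)c(F)c(F)c(F)c2F)[C@H:9]1OC(F)(F)F`. The azide `[N-:6]=[N+:3]=[N:7]c1c(F)c(F)c(F)c(F)c1F` carries its ring on N7, and the alkene `C[C:8](C)=[CH:9]OC(F)(F)F` carries two methyl groups on C8 and a trifluoromethoxy group on C9. The second reaction uses the same alkene with the azide `[N-:6]=[N+:3]=[N:7]c1ccc(F)cc1`. Two bonds form, N7-C9 and N6-C8. N7-N3 drops to a single bond, and C9-C8 drops to a single bond. At the transition state the reacting atoms form a ring of five atoms.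

The one thing you changed is the ring on N7, and N7 is itself an atom that gains a bond. The 4-fluorophenyl ring has one fluorine, opposite the carbon bonded to N7. The pentafluorophenyl ring has five, and two of them stand beside that carbon.

From the structures one would expect the 4-fluorophenyl ring to behave much like a plain phenyl ring. The forecaster pictured the barrier as governed chiefly by how well the filled orbital of the alkene would interact with the empty orbital of the azide. The forecaster reasoned that the five fluorines would pull electron density out of the azide and lower its accepting orbital. That should make the pentafluorophenyl azide the better partner for the alkene and give it the lower barrier. The forecaster also guessed how wide the gap between the two barriers would be.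

Unless something else is named, an energy here is an electronic energy at ωB97M-V/def2-TZVP on geometries from B3LYP-D3(BJ)/def2-SVP in the gas phase and a barrier is counted from the separated molecules. On the order of the two barriers, the blind forecast that the pentafluorophenyl member would have the lower barrier holds: the barrier in electronic energy above the separated molecules at ωB97M-V/def2-TZVP//B3LYP-D3(BJ)/def2-SVP in the gas phase for the 4-fluorophenyl member, 21.4 kcal/mol, is higher than that for the pentafluorophenyl member, 18.6 kcal/mol. As to the width of the gap, the blind forecast of 2.5 kcal/mol for the gap by which the pentafluorophenyl member would lie below the other, both barriers taken in electronic energy above the separated molecules at ωB97M-V/def2-TZVP//B3LYP-D3(BJ)/def2-SVP in the gas phase, came out 0.3 kcal/mol too small, which counts as a hit. In the calculation, the barrier in electronic energy above the separated molecules at ωB97M-V/def2-TZVP//B3LYP-D3(BJ)/def2-SVP in the gas phase of the pentafluorophenyl member lies 2.8 kcal/mol below that of the 4-fluorophenyl member.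

Now look at the two transition states, one bond at a time. The ring stands on N7, and the bond to ask about then is N7-C9, with N6-C8 beside it. N7-C9 at the transition state of the 4-fluorophenyl member, 2.19 Å, is longer than N6-C8, 2.09 Å. On the other side of the pair, N6-C8 at the transition state of the pentafluorophenyl member, 2.09 Å, is shorter than N7-C9, 2.19 Å.

One convention is needed before the charges: charges are IAO charges and bond orders are Wiberg bond orders in the IAO basis, at B3LYP-D3(BJ)/def2-SVP. Set side by side, the two members are about the same in the N7-C9 distance, the N6-C8 distance, the charge on N7, the charge on N6, the charge on C9 and the charge on C8, all at the transition state. The transition state is early in both members.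

The step ends in the ring products `CC1(C)N=NN(c2c(F)c(F)c(F)c(F)c2F)[C@H]1OC(F)(F)F` and `CC1(C)N=NN(c2ccc(F)cc2)[C@@H]1OC(F)(F)F`. For that end of the path, the reaction energy in electronic energy between the separate, relaxed molecules of the two sides at ωB97M-V/def2-TZVP//B3LYP-D3(BJ)/def2-SVP in the gas phase for the pentafluorophenyl member, -36.1 kcal/mol, is lower than that for the 4-fluorophenyl member, -33.9 kcal/mol. Last, the barrier in electronic energy above the separated molecules at B3LYP-D3(BJ)/def2-SVP in the gas phase for the pentafluorophenyl member, 12.3 kcal/mol, is lower than that for the 4-fluorophenyl member, 15.1 kcal/mol.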